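How far can the median barrier of a class stand in for the barrier of a single reaction within it? The question is taken up for one rearrangement, written as `C[C:4](N[N:2](N)[CH:7]=O)=[O:6]>>C[C:4]1([O:6][CH:7]=O)N[N:2]1N`.

The structures come first. In the reactant `C[C:4](N[N:2](N)[CH:7]=O)=[O:6]`, N2 carries an amino group and the formyl carbon C7, and it is linked through a nitrogen that bears one hydrogen to the acetyl carbon C4, whose oxygen is O6. In the product `C[C:4]1([O:6][CH:7]=O)N[N:2]1N`, C4 sits in a three-membered ring with N2 and that same nitrogen, and O6 now holds the formyl group. Read off the drawings, N2-C4 forms and closes the small ring, C7-O6 forms, and N2-C7 breaks. C4-O6 drops to a single bond. The formyl group thus passes from nitrogen to oxygen, and the four reacting atoms N2, C4, O6 and C7 make up a ring of four at the transition state.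

To which set of reactions does this one belong, and over what are the set's numbers counted? The class is defined by the bonds that form, break and change their bond order (N2-C4 and C7-O6 form, N2-C7 breaks, and C4-O6 changes its bond order), by one reactant molecule and by the RGD1 data set, computed anew at B3LYP-D3(BJ)/def2-SVP; nothing else is shared by rule. The numbers of the class are counted over the 33 reactions of this class from the RGD1 data set that we have computed anew, each with a path of our own that joins its two ends.

An energy needs its convention before it is quoted: the level is ωB97M-V/def2-TZVP//B3LYP-D3(BJ)/def2-SVP in the gas phase and the energies are given in electronic energy, unless something else is named; a barrier is counted from the minimum at the reactant end of the path. Counted over those reactions, the card has a median barrier of the class of 67.8 kcal/mol in electronic energy above the minimum at the reactant end of the path. This median is the anchor of what follows; it is a number of the set and is not this reaction's barrier. Toward the bottom of the distribution stands a 10th-percentile barrier of the class of 59.5 kcal/mol.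

What does the card say for the present case when that case is withheld? In the comparison, the class card's estimate of 67.7 kcal/mol for the barrier in electronic energy above the minimum at the reactant end of the path at ωB97M-V/def2-TZVP//B3LYP-D3(BJ)/def2-SVP in the gas phase, made without this reaction, came out 3.6 kcal/mol too low. The estimate is a statistic and not a calculation of this reaction. How reliable the procedure is across the set can be judged from a mean absolute error of 6.2 kcal/mol for the card's own estimate of the barrier in electronic energy (the median of the other members), each member left out in turn.

The reaction's own path then supplies a 71.3 kcal/mol barrier in electronic energy above the minimum at the reactant end of the path at ωB97M-V/def2-TZVP//B3LYP-D3(BJ)/def2-SVP in the gas phase. Between its end points the same path has a reaction energy of 35.2 kcal/mol in electronic energy between the minima at the two ends of the path at ωB97M-V/def2-TZVP//B3LYP-D3(BJ)/def2-SVP in the gas phase.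

How do the geometries at the saddle points compare? For the transferring formyl carbon, the card has a median C7-O6 length of 1.81 Å at the transition states of the class and a median N2-C7 length of 1.72 Å. The spread is indicated by a 90th-percentile N2-C7 length of 1.91 Å and, for the ring-closing bond, by a 10th-percentile N2-C4 length of 1.45 Å. Applied to this reaction, the class card's estimate of 1.49 Å for N2-C4 at the transition state, made without this reaction, came out 0.01 Å too long, and the class card's estimate of 1.82 Å for C7-O6 at the transition state, made without this reaction, came out 0.01 Å too long. For the breaking bond, the class card's estimate of 1.73 Å for N2-C7 at the transition state, made without this reaction, came out 0.06 Å too long. The optimised saddle point itself has 1.48 Å for N2-C4 and 1.81 Å for C7-O6 and 1.67 Å for N2-C7 at the transition state.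

Which of the changing bonds has progressed further there? For such statements, bond orders are Wiberg bond orders in the IAO basis, at B3LYP-D3(BJ)/def2-SVP. By that gauge, at the transition state, N2-C4 is further along than C7-O6, and N2-C4 is further along than N2-C7 at the transition state. As to its place along the path, the transition state is central.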